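`C1CC1/[CH:7]=[CH:5]/[CH:2]=[CH2:4].FC[CH:8]=[O:1]`

Two bonds have to be made here, C4-C8 and C7-O1, and the drawing of the step shows where they go: `C1CC1/[CH:7]=[CH:5]/[CH:2]=[CH2:4].FC[CH:8]=[O:1]>>FC[C@H:8]1[CH2:4][CH:2]=[CH:5][C@@H:7](C2CC2)[O:1]1`. The diene `[CH2:4]=[CH:2]/[CH:5]=[CH:7]/C1CC1` carries a cyclopropyl group on C7, and its other end, C4, is a methylene end. The aldehyde `[O:1]=[CH:8]CF` brings C8 and O1, with a fluoromethyl group on C8. With C4-C8 and C7-O1 in place, O1, C8, C4, C2, C5 and C7 make a six-membered ring. The remaining bookkeeping is in the double bonds. C4-C2 drops to a single bond, C5-C7 drops to a single bond, and C2-C5 rises to a double bond. C8-O1 drops to a single bond as well, so the aldehyde carbonyl is gone.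

The step drawn here, read from left to right, is a hetero-Diels-Alder reaction of a diene with a heterodienophile.

The saddle point is endo, and the reacting atoms form a ring of six atoms there. Before I plan anything around this step, I want two answers. How high is the climb to that saddle point? And how far does that figure move when the same structures go through other methods?

Unless something else is named, an energy here is an electronic energy at ωB97M-V/def2-TZVP on geometries from B3LYP-D3(BJ)/def2-SVP in the gas phase and a barrier is counted from the separated molecules. The climb comes out as an 18.2 kcal/mol barrier in electronic energy above the separated molecules at ωB97M-V/def2-TZVP//B3LYP-D3(BJ)/def2-SVP in the gas phase.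

Now the same saddle point and the same minima, side by side across the methods. On the geometries optimised at B3LYP-D3(BJ)/def2-SVP, the saddle point's and those of the minima on both sides, the barrier in electronic energy above the separated molecules in the gas phase comes to 12.5 kcal/mol at B3LYP-D3(BJ)/def2-SVP, 16.7 kcal/mol at M06-2X/6-311+G(d,p), 17.6 kcal/mol at ωB97X-D/6-311+G(d,p) and 18.2 kcal/mol at ωB97M-V/def2-TZVP. The structures came from the first method in that line, and it serves as the yardstick. Set against B3LYP-D3(BJ)/def2-SVP, M06-2X/6-311+G(d,p)//B3LYP-D3(BJ)/def2-SVP raises the barrier, counted from the separated molecules, by 4.2 kcal/mol; both barriers are in electronic energy in the gas phase. Likewise, set against B3LYP-D3(BJ)/def2-SVP, ωB97X-D/6-311+G(d,p)//B3LYP-D3(BJ)/def2-SVP raises the barrier, counted from the separated molecules, by 5.1 kcal/mol; both barriers are in electronic energy in the gas phase.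

Where does the step lead?

The path ends with a reaction energy that comes to -22.1 kcal/mol in electronic energy between the minima at the two ends of the path at B3LYP-D3(BJ)/def2-SVP in the gas phase. The step closes with a reaction energy that comes to -24.9 kcal/mol in electronic energy between the minima at the two ends of the path at ωB97M-V/def2-TZVP//B3LYP-D3(BJ)/def2-SVP in the gas phase.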